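Which bonds change in `CC(=O)N(C)[C:2](=[CH2:6])[N-:1][N+:9]#[C:4]c1ccccc1>>CC(=O)N(C)[C:2]1=[N:1][N:9]=[C:4](c2ccccc2)[CH2:6]1`, what sits at the reacting atoms, and where does this step stand within its class?

The one bond to be made is C4-C6, and what gives way is bond multiplicity along the chain that runs from C6 through C2, N1 and N9 to C4. The step drawn here, read from left to right, is a 1,5-electrocyclisation of an N-vinyl nitrile imine.

On the left stands an open chain of these five atoms. C6 is a terminal methylene carbon with two hydrogens, joined by a double bond to C2. C2 also carries N1 and an amide nitrogen, which bears a methyl group and an acetyl group. N1 has the formal negative charge and is singly bonded to N9. N9 has the formal positive charge and is triply bonded to C4, and C4 carries a phenyl ring and no hydrogen. On the right stands a neutral five-membered ring made of C2, N1, N9, C4 and C6, in which the two nitrogens are neighbours and the methylene carbon C6 is bonded to both C2 and C4. The new bond C4-C6 closes this ring. C2-C6 drops to a single bond. N1-C2 rises to a double bond. C4-N9, triple on the left, is double on the right. The drawing shows no bond broken outright, and both formal charges are gone from the product.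

Both levels are run on one set of geometries, from B3LYP-D3(BJ)/def2-SVP; reaction energies are differences between the reactant and the product, each at its lowest located minimum; the comparison is of electronic energies in the gas phase. This step's reaction energy reads -43.4 kcal/mol at B3LYP-D3(BJ)/def2-SVP and -53.7 kcal/mol at ωB97M-V/def2-TZVP; that is a shift of -10.3 kcal/mol. In this class, with 133 steps counted, the shift has its median at -11.2 kcal/mol; -12.4 kcal/mol to -10.3 kcal/mol holds eight of ten; this step, one of those counted, lies at the upper end of that span. With a further step of this class in hand, take 11.2 kcal/mol off the value at B3LYP-D3(BJ)/def2-SVP, and the result estimates its reaction energy at ωB97M-V/def2-TZVP, with a margin of 1.2 kcal/mol (how far the span above reaches from its median); the margin tells how well the one level can stand in for the other in this class, not how accurate either is. Worked on this step, -43.4 kcal/mol less 11.2 kcal/mol makes -54.6 kcal/mol, against -53.7 kcal/mol at ωB97M-V/def2-TZVP; 0.9 kcal/mol apart, inside the margin.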